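`c1cc2c(cc1)C=NN([C@@H]2CCC)C(=O)[CH:4]=[CH2:3].F[C:2](F)F`

How does the trifluoromethyl radical attach to this substrate, and what is the barrier?

Begin with the bonds C3-C2 and C3-C4 in the reaction as drawn: `c1cc2c(cc1)C=NN([C@@H]2CCC)C(=O)[CH:4]=[CH2:3].F[C:2](F)F>>C(C)C[C@H]1N(N=Cc2ccccc12)C(=O)[CH:4][CH2:3][C:2](F)(F)F`. C3-C2 is a new bond, and C3-C4 becomes a single bond; the drawing shows no bond that breaks. Now look at what each atom carries. C2 bears three fluorines. C3 bears two hydrogens. C4 bears one hydrogen and is bonded to the carbonyl carbon, and that carbonyl group is joined to a ring nitrogen. The ring holding this nitrogen has six atoms, is fused to a benzene ring and carries a propyl group on the carbon next to the nitrogen. In the product, the unpaired electron is drawn on C4. In kind, the step is an addition of a carbon radical at the methylene end of an alkene that bears a carbonyl group.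

Two questions come next. How far apart are C3 and C2 at the saddle point? And how much has the double bond changed there? In the reactant, the alkene has C3-C4 of length 1.33 Å in the path's first minimum. The trifluoromethyl carbon has C3-C2 of length 2.44 Å in the transition structure, and the alkene carbons have a C3-C4 separation of 1.34 Å at the saddle point. The two bonds of the product show C3-C2 measuring 1.52 Å at the path's end and a C3-C4 distance of 1.49 Å in the path's last minimum.

Now for the energies. OrbMol v2 (a neural network potential) yielded both geometries and energies. From here on, barriers start from the two partners' complex, as gas-phase free energy (298 K and 1 atm, low modes treated after Grimme). How high is the climb? The step has a 3.3 kcal/mol barrier. And what of the product side? The step carries a -35.8 kcal/mol reaction energy, from the first minimum to the last. Just one starting conformer and arrangement of the partners was followed. The potential aims to copy ωB97M-V in def2-TZVPD.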